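Bonds to make in `CC(=O)[C:9]#[N+:7][S-:5].C1CC[C:1](=[O:6])C1>>CC(=O)[C:9]1=[N:7][S:5][O:6][C:1]12CCCC2`: C9-C1 forms and S5-O6 forms. Two bonds also change as drawn: C9-N7 is triple on the left and double on the right, and C1-O6 is double on the left and single on the right. The step drawn here, read from left to right, is a 1,3-dipolar cycloaddition of a nitrile sulfide to a carbonyl group. This way round is computed here as a rival to the other one; whether partners of these two kinds take it in an experiment is not said here. Partner A is `CC(=O)[C:9]#[N+:7][S-:5]`, which bears S5, N7 and C9, and partner B is `[O:6]=[C:1]1CCCC1`, which bears C1 and O6.

Now the groups on the reacting atoms. In partner A, C9 carries the acetyl group and is triply bonded to N7, which bears the formal plus charge; S5 stands at the end of the chain and bears the formal minus charge. In partner B, C1 is the carbonyl carbon of the ring, with O6 double-bonded to it. The drawing pairs C9 with C1 and S5 with O6, and N7 links the two new bonds, so a ring closes. The product as drawn has two five-membered rings sharing one carbon.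

Open questions: how far has each new bond come at the saddle point, which partner gives electrons, what does the bending of each partner cost, how high is the climb, and where does the step end? A note for later: by bond order is meant the Wiberg bond order in the IAO basis, by charge the IAO charge, at B3LYP-D3(BJ)/def2-SVP.

The saddle point has a single imaginary frequency of 442i cm-1 and shows lengths of 1.98 Å for C9-C1 and 2.47 Å for S5-O6 at the transition state. The product minimum has C9-C1 measuring 1.53 Å at the product end of the path and S5-O6 measuring 1.70 Å. What about bond orders at the saddle point? The bond order of C9-C1 at the transition state, 0.42, is larger than that of S5-O6, 0.26. In terms of progress, C9-C1 has made 44% of its change in bond order at the transition state, and S5-O6 has made 30% of its change in bond order. And the two drawn multiple bonds? The saddle point has a C9-N7 bond order of 1.97 and a C1-O6 bond order of 1.52. Where does this point lie between the two ends? The transition state is early, and along the path the bonds change in one stage.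

Which partner gives electrons? Partner A has given up 0.15 e of charge at the transition state, and partner B has taken up 0.15 e of charge at the transition state. Looking at the end atom of partner A, the reactant end carries a charge of -0.05 e on S5 at the reactant end of the path and the saddle point a charge of 0.29 e on S5 at the transition state. Now the frontier orbitals: the gap from the HOMO of partner A to the LUMO of partner B at B3LYP-D3(BJ)/def2-SVP, 6.0 eV, is larger than the gap from the HOMO of partner B to the LUMO of partner A at B3LYP-D3(BJ)/def2-SVP, 3.9 eV.

Energies from here on: barriers are counted from the complex of the two partners; unless something else is named they are given in free energy (harmonic, 1 M), in the gas phase, at M06-2X/def2-TZVP//B3LYP-D3(BJ)/def2-SVP. What does it cost to bend each partner into shape? The electronic distortion energy of partner B at B3LYP-D3(BJ)/def2-SVP in the gas phase, 16.5 kcal/mol, is smaller than that of partner A, 20.9 kcal/mol. And what comes back from their contact? The calculation has an electronic interaction energy of -20.6 kcal/mol between the two distorted partners at the transition state at B3LYP-D3(BJ)/def2-SVP in the gas phase.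

How high is the climb? In the calculation, with the saddle point and the minima on both sides kept as optimised at B3LYP-D3(BJ)/def2-SVP, the barrier in free energy (harmonic, 1 M) above the complex of the two partners in the gas phase comes to 31.6 kcal/mol at B3LYP-D3(BJ)/def2-SVP, 30.6 kcal/mol at B3LYP-D3(BJ)/6-31G(d), 30.0 kcal/mol at PBE0-D3(BJ)/def2-SVP, 35.2 kcal/mol at ωB97X-D/6-311+G(d,p) and 35.3 kcal/mol at M06-2X/def2-TZVP. Where does the step end? The two ends of the step are separated by a reaction energy in free energy (harmonic, 1 M) between the minima at the two ends of the path at M06-2X/def2-TZVP//B3LYP-D3(BJ)/def2-SVP in the gas phase that comes to -11.2 kcal/mol.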